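The nitrone `CC[N+:4](=[CH2:8])[O-:9]` carries an ethyl group on N4, which bears a formal positive charge. Two reacting atoms stand next to that nitrogen: O9, with a formal negative charge, and the methylene carbon C8, joined to N4 by a double bond. The imine `C[N:2]=[CH2:3]` carries a methyl group on N2, and its other end, C3, is a methylene carbon doubly bonded to N2. C8 and C3 each bear two hydrogens and no other group. The reaction as drawn is `CC[N+:4](=[CH2:8])[O-:9].C[N:2]=[CH2:3]>>CC[N:4]1[CH2:8][N:2](C)[CH2:3][O:9]1`. The step drawn here, read from left to right, is a 1,3-dipolar cycloaddition of a nitrone to an imine.

Two bonds form. C8-N2 is a new bond from the methylene carbon of the nitrone to the nitrogen of the imine. O9-C3 is a new bond from the oxygen of the nitrone to the methylene carbon of the imine. C8-N4 drops to a single bond, and N2-C3 drops to a single bond. The transition state found in the calculation is endo, and at that saddle point the reacting atoms form a ring of five atoms.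

What is new in the product `CC[N:4]1[CH2:8][N:2](C)[CH2:3][O:9]1` is a saturated ring of five atoms that holds three heteroatoms and carries no formal charge. N4 now bears the ethyl group, C8 and O9, while N2 bears the methyl group, C8 and C3. C8 links the two ring nitrogens, and C3 links N2 to O9.

Both barriers are electronic energies in the gas phase, counted from the separated molecules, on geometries from B3LYP-D3(BJ)/def2-SVP. 5.7 kcal/mol at B3LYP-D3(BJ)/def2-SVP, 10.0 kcal/mol at B3LYP-D3(BJ)/def2-TZVP: this step's barrier moves by +4.3 kcal/mol between the two. Of its class 56 steps are computed alike: for them that move has a median of +5.1 kcal/mol, and eight of ten lie between +4.1 kcal/mol and +6.5 kcal/mol: this step lies inside that span. In eight of ten or more of these steps the class's median, added to the barrier at B3LYP-D3(BJ)/def2-SVP, gave the barrier at B3LYP-D3(BJ)/def2-TZVP to within 1.4 kcal/mol: on a next step of the class computed alike allow for that much. For this step too the sum came within the allowance: 10.8 kcal/mol, 0.8 kcal/mol from its barrier at B3LYP-D3(BJ)/def2-TZVP; without the median added the miss is 4.3 kcal/mol; this step is itself among the 56 steps counted.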